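`c1ccc(O[C@@H:3]2[CH2:7][C:8](c3ccccc3)=[N:1]2)cc1`

The bonds at issue are C7-C3, C7-C8, N1-C3 and C8-N1, all four of them in the ring of the reactant, in the step `c1ccc(O[C@@H:3]2[CH2:7][C:8](c3ccccc3)=[N:1]2)cc1>>c1ccc(O/[CH:3]=[N:1]/[C:8](c2ccccc2)=[CH2:7])cc1`. The step drawn here, read from left to right, is a four-electron ring opening of a 1-azetine.

The reactant is a neutral four-membered ring of one nitrogen atom and three carbon atoms, and it carries two benzene rings on its substituents. C3 is a stereocentre as drawn: it bears a hydrogen atom and a phenoxy group, and its ring neighbours are N1 and C7. C7 is a methylene group that stands between C3 and C8. C8 carries a phenyl group and is doubly bonded to N1, and N1 has no substituent beyond its two ring neighbours. The ring carbon that holds the oxygen is therefore also an end of the bond that is lost. No atom leaves and none enters, so reactant and product are isomers. No bond to hydrogen changes, and the phenoxy and phenyl groups stay on C3 and C8.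

C7-C3 breaks, and the ring opens. The product is an open chain with two new double bonds: N1-C3 rises to a double bond and C7-C8 rises to a double bond, while C8-N1 drops to a single bond. C3 now has three neighbours, namely the phenoxy oxygen, its hydrogen and N1, and C7 is a terminal methylene end on C8. As drawn, the phenoxy oxygen and C8 stand on opposite sides of the N1-C3 double bond.

Gas phase, electronic energies, barriers from the reactant at its lowest located minimum; the geometries come from B3LYP-D3(BJ)/def2-SVP. At B3LYP-D3(BJ)/def2-SVP this step's barrier is 25.2 kcal/mol, at ωB97M-V/def2-TZVP 28.9 kcal/mol: a move by +3.7 kcal/mol. Of its class 328 steps are computed alike: for them that move has a median of +3.7 kcal/mol, and eight of ten lie between +2.7 kcal/mol and +5.3 kcal/mol: this step lies inside that span. The barrier at B3LYP-D3(BJ)/def2-SVP with the class's median added came within 1.6 kcal/mol of the barrier at ωB97M-V/def2-TZVP in eight of ten or more of these steps: allow for as much on a next step of the class. Held against this step: the sum, 28.9 kcal/mol, lies 0.0 kcal/mol from the barrier at ωB97M-V/def2-TZVP, 28.9 kcal/mol: inside the allowance.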